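`Fc1cccc([N:8]=[N+:3]=[N-:6])c1.C/[CH:2]=[CH:1]/C=O`

The ring in which everything happens has five atoms: C1 and C2 from the alkene, and N8, N3 and N6 from the azide. The azide is `Fc1cccc([N:8]=[N+:3]=[N-:6])c1`, with N8 attached to the fluorophenyl ring, N3 in the middle carrying the formal positive charge, and N6 at the open end carrying the negative one. The alkene partner is `C/[CH:2]=[CH:1]/C=O`, in which C2 bears the methyl group and C1 bears the aldehyde group. The product is `C[C@H:2]1[N:8](c2cccc(F)c2)[N:3]=[N:6][C@@H:1]1C=O`, a five-membered ring with three nitrogens in a row.

Reading the two drawings side by side gives the bookkeeping. N8-C2 forms, which ties the nitrogen that carries the aryl group to the carbon that carries the methyl group. N6-C1 forms, which ties the terminal nitrogen to the carbon next to the aldehyde. C2-C1 drops to a single bond. N8-N3 drops to a single bond as well, while N3 and N6 are left with the double bond of the product.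

That leaves the things a drawing cannot tell. How high is the climb? Where on the way does the top come? How far have the two new bonds come at the top, and does either have a lead there? Does the path have one stage or several?

Two conventions are needed to follow the numbers. For the energies, unless something else is named, an energy here is an electronic energy at B3LYP-D3(BJ)/def2-SVP in the gas phase, and a barrier is counted from the complex of the two partners. For the bonds, the bond orders are of Wiberg's kind, in the IAO basis.

The place to look at the two nitrogen-carbon gaps is the top of the hill, and the transition state comes at 46% of the stretch of the path in which the bonds change. The calculation describes that point as follows: 46% into the stretch of the path in which the bonds change, the electronic energy at B3LYP-D3(BJ)/def2-SVP in the gas phase stands at 17.6 kcal/mol above the complex of the two partners; N8-C2 is 2.08 Å long (bond order 0.36), N6-C1 is 2.21 Å long (0.32). On the matter of a lead, N8-C2 and N6-C1 are about equally far along at the transition state. As for the character of this saddle point, judged by how far the bond changes have come, the transition state is early.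

The height of the hill comes out as a barrier of 17.6 kcal/mol in electronic energy above the complex of the two partners at B3LYP-D3(BJ)/def2-SVP in the gas phase. A second energy on the same geometry yields a barrier of 22.5 kcal/mol in electronic energy above the complex of the two partners at ωB97M-V/def2-TZVP//B3LYP-D3(BJ)/def2-SVP in the gas phase.

Beyond the top, the markers to watch are the midpoints of the two new bonds. In the computed path N8-C2 reaches half of its change at 55% of the stretch of the path in which the bonds change, and N6-C1 reaches half of its change at 59% of that stretch. On the question of stages, the path runs in one stage.

What remains is a look at the same two contacts on the product side of the hill, where the five atoms are closing into the ring of the drawn product: 77% into the stretch of the path in which the bonds change, the electronic energy at B3LYP-D3(BJ)/def2-SVP in the gas phase stands at 5.2 kcal/mol above the complex of the two partners; N8-C2 is 1.74 Å long (bond order 0.75), N6-C1 is 1.86 Å long (0.71).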